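What can be read off the drawing before any number is asked for? The reactant `O=[C:3]1[NH:1][C:4](=O)[CH2:2]1` is a ring of four atoms. N1 carries a hydrogen and sits between two carbonyl carbons, C3 and C4. C2 is a methylene carbon and sits between the same two carbonyl carbons. Each ring carbonyl thus has the nitrogen on one side and the methylene group on the other. The products are `O=[C:3]=[CH2:2]` and `O=[C:4]=[NH:1]`. To get there, C2-C4 breaks and N1-C3 breaks, while C2-C3 rises to a double bond and N1-C4 rises to a double bond. The four reacting atoms are the ring itself.

Which of the two ring bonds gives way sooner? The forecaster reasoned that the lone pair on N1 spreads into the C3 carbonyl and should stiffen N1-C3. The forecaster thought that C2-C4 has no such support. It reasoned that density left on C2 would be steadied by the neighbouring C3 carbonyl, and that the deficiency on C4 would be eased by the lone pair on N1. From this one would expect C2-C4 to stretch ahead of N1-C3. The forecaster judged that such a gap between the two bonds should make the path run in two stages through a single transition state. The forecaster pictured that transition state midway along the coordinate. For the height, the forecaster argued that the stable products should ease the opening, but that cutting a carbon-carbon bond in an uncharged gas-phase step would still be costly.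

What has to be fixed before these guesses can be tested? A word on conventions comes next: what follows is electronic energy at B3LYP-D3(BJ)/def2-SVP in the gas phase wherever nothing else is named, with each barrier counted from the minimum at the reactant end of the path. Likewise, bond orders are Wiberg bond orders in the IAO basis and charges are IAO charges.

Where do the two ring bonds stand in the middle of the change? The calculation finds that at 50% of the stretch of the path in which the bonds change the electronic energy at B3LYP-D3(BJ)/def2-SVP in the gas phase is 47.8 kcal/mol above the minimum at the reactant end of the path, with C2-C4 at 1.70 Å (bond order 0.70), N1-C3 at 2.18 Å (0.31). On the sequence: the blind forecast that C2-C4 would change before N1-C3 along the path does not hold: along the path C2-C4 lags behind N1-C3. Where does the top of the path lie? On that question, the forecast that the transition state would be central does not hold: judged by how far the bond changes have come, the transition state is late. Does the path pause between the two bond changes? On its shape, the forecast that the path would run in two stages does not hold: along the path the bonds change in one stage.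

What is left of the ring close to the product end? There the thing to look at is whether either contact between the two fragments still carries any bond order. The calculation finds that at 98% of the stretch of the path in which the bonds change the electronic energy at B3LYP-D3(BJ)/def2-SVP in the gas phase is 38.5 kcal/mol above the minimum at the reactant end of the path, with C2-C4 at 2.35 Å (bond order 0.09), N1-C3 at 2.60 Å (0.02).

How high is the top itself? The calculation gives a barrier of 50.9 kcal/mol in electronic energy above the minimum at the reactant end of the path at B3LYP-D3(BJ)/def2-SVP in the gas phase. On the same geometries the second method gives a barrier of 49.7 kcal/mol in electronic energy above the minimum at the reactant end of the path at ωB97M-V/def2-TZVP//B3LYP-D3(BJ)/def2-SVP in the gas phase. On the height, the blind forecast of 44.0 kcal/mol for the barrier in electronic energy above the minimum at the reactant end of the path at B3LYP-D3(BJ)/def2-SVP in the gas phase came out 6.9 kcal/mol too low.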